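`O=[N+]([O-])c1ccc([C:7]#[N+:8][CH2-:4])cc1.CS[C:2]#[CH:1]`

Notes to self. One position varies here, the group on C7, and four groups get tried on it: 4-nitrophenyl, ethyl, phenyl and tert-butyl. Drawn out for the 4-nitrophenyl member, the reaction is `O=[N+]([O-])c1ccc([C:7]#[N+:8][CH2-:4])cc1.CS[C:2]#[CH:1]>>CS[C:2]1=[CH:1][CH2:4][N:8]=[C:7]1c1ccc([N+](=O)[O-])cc1`. The other three reactants carrying the group are `[CH2-][N+]#CCC` for ethyl, `[CH2-][N+]#Cc1ccccc1` for phenyl and `[CH2-][N+]#CC(C)(C)C` for tert-butyl, and every one of them meets the partner `C#CSC`.

Shared by all four: two bonds form, C7-C2 and C4-C1, and nothing is drawn as breaking. Each product holds a five-membered ring made of C7, N8, C4, C1 and C2. In the drawing, C2-C1 is triple on the left and double on the right, and C7-N8 likewise. The formal charges on N8 and C4 are gone in the product. C2 keeps its sulfur with the methyl group, and C1 keeps its hydrogen.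

The varied group hangs directly on C7, so it sits on one of the two carbons taking a new bond. The members split into two pairs as drawn. In phenyl and 4-nitrophenyl a benzene ring carbon is attached to C7, and 4-nitrophenyl carries a nitro group at the ring position opposite that attachment. In ethyl and tert-butyl a saturated carbon is attached to C7, bearing one methyl group in ethyl and three in tert-butyl.

Open questions: how high is the barrier for each group, does the split into pairs show in it, and what else changes from member to member?

Energy convention for these notes: the level is ωB97M-V/def2-TZVP//B3LYP-D3(BJ)/def2-SVP in the gas phase, the energies are given in electronic energy and a barrier is counted from the separated molecules, unless something else is named. Now tert-butyl against phenyl: the barrier in electronic energy above the separated molecules at ωB97M-V/def2-TZVP//B3LYP-D3(BJ)/def2-SVP in the gas phase for the tert-butyl member, 3.3 kcal/mol, is lower than that for the phenyl member, 4.7 kcal/mol. Then 4-nitrophenyl against ethyl: the barrier in electronic energy above the separated molecules at ωB97M-V/def2-TZVP//B3LYP-D3(BJ)/def2-SVP in the gas phase for the 4-nitrophenyl member, 4.2 kcal/mol, and that for the ethyl member, 3.8 kcal/mol, are about the same. The whole series covers a range of 1.4 kcal/mol between the lowest and the highest value of the barrier in electronic energy above the separated molecules at ωB97M-V/def2-TZVP//B3LYP-D3(BJ)/def2-SVP in the gas phase in the series.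

Next quantity, the reaction energy, one member at a time. The phenyl ring on C7 comes with a reaction energy of -96.5 kcal/mol in electronic energy between the separate, relaxed molecules of the two sides at ωB97M-V/def2-TZVP//B3LYP-D3(BJ)/def2-SVP in the gas phase for the phenyl member. Its nitro-bearing relative has a reaction energy of -98.0 kcal/mol in electronic energy between the separate, relaxed molecules of the two sides at ωB97M-V/def2-TZVP//B3LYP-D3(BJ)/def2-SVP in the gas phase for the 4-nitrophenyl member. Over in the saturated pair, tert-butyl stands at a reaction energy of -97.2 kcal/mol in electronic energy between the separate, relaxed molecules of the two sides at ωB97M-V/def2-TZVP//B3LYP-D3(BJ)/def2-SVP in the gas phase for the tert-butyl member. Ethyl comes to a reaction energy of -99.2 kcal/mol in electronic energy between the separate, relaxed molecules of the two sides at ωB97M-V/def2-TZVP//B3LYP-D3(BJ)/def2-SVP in the gas phase for the ethyl member.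

Now the geometry: where do the two new bonds stand at the transition state? Asking that of each structure in turn, C7-C2 at the transition state of the 4-nitrophenyl member, 2.50 Å, is longer than C4-C1, 2.43 Å, and C7-C2 at the transition state of the tert-butyl member, 2.53 Å, is longer than C4-C1, 2.46 Å. The other two: C4-C1 at the transition state of the phenyl member, 2.42 Å, is shorter than C7-C2, 2.54 Å, and C7-C2 at the transition state of the ethyl member, 2.49 Å, and C4-C1, 2.49 Å, are about the same.

Distances give the positions of the atoms; how far has each bond come? For the meaning of the term, by bond order is meant the Wiberg bond order in the IAO basis, at B3LYP-D3(BJ)/def2-SVP. Phenyl next to tert-butyl again. C7-C2 has covered 15% of the way to its product bond order at the transition state of the phenyl member, and C4-C1 has covered 21% of the way to its product bond order. C7-C2 has covered 15% of the way to its product bond order at the transition state of the tert-butyl member, and C4-C1 has covered 20% of the way to its product bond order. Over the whole series, the transition state is early in all four members.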